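The forecaster reasoned from the drawing `c1c(C#N)[n+](c2c(c[c:2](c(OC)c2)[Cl:4])[n+]1[O-])[O-].[n-:9]1cccc1>>[n+]1([O-])c2cc(OC)[c:2](-[n:9]3cccc3)cc2[n+]([O-])cc1C#N.[Cl-:4]` that the benzo ring would be strongly activated. As drawn, the step is an attack of an anion on an aromatic carbon that bears a halogen. The forecaster argued that attack at C2 would place negative charge on the ring carbon para to it, the one bonded to a nitrogen with an oxide. From that carbon the charge should spread into the other ring and toward the cyano group. The forecaster thought that the other oxide and the cyano group would lower the acceptor orbital further. It judged the substrate a very good electrophile.

Several costs were expected on the other side. The methoxy group ortho to C2 should donate electrons into the ring and should cost a little. The forecaster reasoned that the pyrrolide would be a fairly weak nucleophile because its charge would be spread over its ring. The forecaster argued that the bare anion would gain less in the gas phase since the binding of the two partners would be spent before the barrier. The ring would also have to be pushed out of planarity at C2. The forecaster concluded with a figure for the barrier from these competing factors.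

The forecaster assumed that chloride would be a decent leaving group and that any addition intermediate would be shallow at best. It pictured a long forming C2-N9 bond at a single transition state. It reasoned that C2-Cl4 would be moderately stretched and that chloride departure would be incomplete.

The neural network potential OrbMol v2 gave the energies and structures. Gas-phase free energy (298 K and 1 atm, low modes treated after Grimme) is meant, counted from the partners' complex, save where noted. The overall step carries a reaction energy of -34.1 kcal/mol, between the path's two minima, where the products lie together as one complex. Ahead of the products stands a 9.8 kcal/mol barrier. The blind guess of 13.0 kcal/mol for the barrier lay 3.2 kcal/mol too high. The path was followed from one starting conformer.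

The transition state itself comes next. The charges and the Wiberg bond orders were computed with GFN2-xTB. The two changing bonds appear there with a C2-N9 bond order of 0.30 at the saddle and a C2-Cl4 bond order of 0.97. Between the partners, the substrate has taken up charge at the saddle point, and the pyrrolide has given up charge at the saddle point.

Now the bond to nitrogen. The calculation places C2-N9 at 1.41 Å at the product end of the path. The optimised saddle structure has a C2-N9 separation of 2.12 Å at the transition state. The forecast of 1.85 Å for C2-N9 was 0.27 Å too short.

The bond to chlorine remains. The computed geometries give C2-Cl4 at 1.73 Å at the start of the path and C2-Cl4 at 1.74 Å at the saddle. The forecast of 2.05 Å for C2-Cl4 ended up 0.31 Å too long. The potential was built to copy ωB97M-V/def2-TZVPD. The energy of the saddle point was lowered by three tenths of a kcal/mol, a correction fitted to DFT on similar steps.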